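Student: In `C=C1[CH-:5][C@@H:6](C(N)=O)[NH2+:3]1>>C=C(/[CH:5]=[CH:6]/C(N)=O)[NH2:3]`, what has to happen for the ring to open, and how high is the hill?

Tutor: Begin with the ring of four atoms in which the bonds change. It holds the ammonium nitrogen N3, the stereocentre C6, the carbanion carbon C5 and the carbon that carries the exocyclic methylene group. N3 bears a formal positive charge and C5 a formal negative one. C6 sits between them and carries the primary amide group. In the product `C=C([NH2:3])/[CH:5]=[CH:6]/C(N)=O` the ring is gone. N3-C6 breaks, and C6-C5 rises to a double bond. N3 stays on the methylene-bearing carbon as a neutral amino group.

How far has the nitrogen moved away at the top of the path? The calculation starts with N3-C6 at 1.54 Å at the reactant end of the path and gives N3-C6 at 1.82 Å at the transition state.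

Does the stretch go with a change in bonding? A word on terms: the charges are IAO charges and the bond orders are of Wiberg's kind, in the IAO basis. The saddle point shows an N3-C6 bond order of 0.62 at the transition state and a C6-C5 bond order of 1.23. In terms of progress, N3-C6 has made 31% of its change in bond order. Where then does this point lie between the two ends? By the calculation, the saddle point is early, and along the path the bonds change in one stage.

Where do the electrons of the breaking bond go? For nitrogen the calculation gives a charge of -0.21 e on N3 at the reactant end of the path and a charge of -0.31 e on N3 at the transition state. Its carbon partner shows a charge of -0.02 e on C6 at the reactant end of the path and a charge of -0.01 e on C6 at the transition state.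

Now the energies, with the convention stated once: barriers are counted from the minimum at the reactant end of the path; unless something else is named they are given in electronic energy, in the gas phase, at B3LYP-D3(BJ)/def2-SVP. How high is the hill? According to the calculations, on the geometries optimised at B3LYP-D3(BJ)/def2-SVP, the saddle point's and those of the minima on both sides, the barrier in electronic energy above the minimum at the reactant end of the path in the gas phase comes to 7.7 kcal/mol at B3LYP-D3(BJ)/def2-SVP, 11.4 kcal/mol at M06-2X/def2-TZVP and 10.8 kcal/mol at ωB97M-V/def2-TZVP. And where does the step end? The calculation gives a reaction energy in electronic energy between the minima at the two ends of the path at B3LYP-D3(BJ)/def2-SVP in the gas phase that comes to -61.2 kcal/mol.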